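`c1(CC=C)cc(c(O)c(CN2CC[CH:4]([N:1]3[CH2:2][CH2:8][CH2:6][C@H:7]([CH2:5]3)[NH2:3])CC2)c1)-c1ccc(c(c1)CC=C)O`

The same atoms hold the same partners on both sides of this step, and the ring N1, C5, C7, C6, C8, C2 stays intact from start to end. That is the place to begin with your question about how this ring moves and what the move costs. Here is the molecule, drawn once, as start and end are drawn alike: `c1(CC=C)cc(c(O)c(CN2CC[CH:4]([N:1]3[CH2:2][CH2:8][CH2:6][C@H:7]([CH2:5]3)[NH2:3])CC2)c1)-c1ccc(c(c1)CC=C)O`

No bond forms or breaks: this is a piperidine ring moving out of its chair. The moving part is the chain C2-C8-C6-C7-C5-N1, which takes in every atom of that ring. Read outward from it: N1 carries C4 of another piperidine ring, C7 carries the amino group N3, and C5 lies between them. The nitrogen of the outer piperidine leads through a methylene to a biphenyl with hydroxyl and allyl groups on each of its rings. The chair is the one in which N3 on C7 is axial and C4 on N1 is axial. Whether this chair is the lower of the two was not computed. A neural network potential named OrbMol v2 produced the energies and coordinates.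

Working from the drawing alone, the forecaster read the groups on N1 and C7 as an axial pair on the same face, a poor starting chair in which the branched carbon C4 pressed against N3 and against the axial hydrogen on C8. An ordinary piperidine chair was taken to lie well below its twist-boat, behind a fairly tall half-chair-like barrier. Here, the forecaster reasoned, twisting splayed the axial bonds apart and eased the clash along the path, which left the end form only modestly above the start. An amino hydrogen on N3 might also lean toward the lone pair of N1 in the twist-boat and add a little stabilisation. The barrier was judged to drop by less than the end energy, as torsional strain peaked there while the contact was only partly released. The distant allyl biphenyl portion was dismissed as a spectator, too far away to matter.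

Now for what the calculation found, starting with the shape of the path. A chair lies at the start and a twist-boat at the end. In the chair the ring's puckering amplitude is 0.55 Å, at the top of the barrier 0.56 Å, in the twist-boat 0.74 Å. The angle sum at N1 moves from about 340° through 336° at the top of the barrier to about 345°. Next come the energies, and with them a verdict on each part of the forecast.

The scale is gas-phase electronic energy, from the starting form.

Getting under way costs the ring a barrier of 7.7 kcal/mol.

The path started from one starting conformer.

The guess for the barrier, 8.5 kcal/mol, was 0.8 kcal/mol too high. Counted from the start, the final form is 4.3 kcal/mol higher. The guess for the end minus the start, 2.5 kcal/mol, proved 1.8 kcal/mol too low.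

The potential aims to copy ωB97M-V with def2-TZVPD.

The twist-boat, once reached, sits behind a return barrier of 3.4 kcal/mol. That is the whole span of the step you asked about.

The opposite chair lies beyond this step and was not calculated.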